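At the reactant end of the path, before any bond has started to change, there is one open-chain molecule, and everything in this step happens inside it: `CO[C:1](=[CH2:5])/[CH:4]=[CH:8]/CCC/[CH:6]=[CH:7]/C(F)(F)F>>CO[C:1]1=[CH:4][C@@H:8]2CCC[C@@H:6]2[C@@H:7](C(F)(F)F)[CH2:5]1`. As drawn, from left to right, this step is an intramolecular Diels-Alder reaction.

Take the reactant atom by atom. C1 carries a methoxy group through its oxygen. C1 is doubly bonded to C5, a terminal methylene carbon with no substituent, and singly bonded to C4. C4 bears one hydrogen and is doubly bonded to C8, which also bears one hydrogen. The four carbons C5, C1, C4 and C8 thus make up the diene, and its methoxy group stands on an inner carbon. From C8 a tether of three methylene groups runs to C6. C6 bears one hydrogen and is doubly bonded to C7, which bears one hydrogen and the trifluoromethyl group. The alkene of the step is therefore C6 and C7, with the tether on one carbon and the trifluoromethyl group on the other. Both the C4-C8 and the C7-C6 double bonds are drawn trans.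

Two bonds form in this step. C5-C7 forms between the methylene end of the diene and the carbon that bears the trifluoromethyl group. C8-C6 forms between the two carbons that carry the ends of the tether. C5-C1 drops to a single bond, C4-C8 drops to a single bond, and C7-C6 drops to a single bond. C1-C4 rises to a double bond. No bond breaks outright, and no atom leaves the molecule.

The product has two fused carbocycles. Its six-membered ring runs through C1, C4, C8, C6, C7 and C5. Its five-membered ring consists of C8, C6 and the three methylene carbons of the tether, and the two rings share C8-C6. The methoxy group remains on C1, which now belongs to the ring double bond to C4, so the product is a cyclic enol ether. C5 is a ring methylene carbon between C1 and C7. C7 keeps the trifluoromethyl group, and C6, C7 and C8 are drawn as defined stereocentres, each with one hydrogen.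

A bond's progress is the share made of its change in Wiberg bond order from end to end of the path; the energies, electronic, in the gas phase, at B3LYP-D3(BJ)/def2-SVP, count from the minimum at the reactant end of the path. This step's barrier is 21.6 kcal/mol and its reaction energy -33.6 kcal/mol. The saddle point in numbers: C5-C7 2.20 Å (bond order 0.39) and C8-C6 2.26 Å (bond order 0.34). 37%: so far, on the mean, the two forming bonds have come at the saddle point; over 166 steps of the class, computed alike, the median is 35%, and the middle eight tenths run from 33% to 38%: this step lies at the upper edge of that span, within a point of its end. Cut in two at their median reaction energy, -36.3 kcal/mol, these steps part so: the more downhill half has its saddle points at a median of 34%, the other half at 37%: in this class the bonds have come less far at the saddle points of the more downhill steps; this step is of the less downhill half. Three classes, computed alike and ordered by their median reaction energies, each with that median and, behind it, the median of how far the bonds have come at its saddle points: this step's own class, 166 steps: -36.3 kcal/mol, 35%; 54 steps of the kind a ring closure of an alpha-diazoimine to a 1,2,3-triazole: -22.4 kcal/mol, 20%; 210 steps of the kind a Diels-Alder reaction of an azine with an alkene: -7.0 kcal/mol, 42%. A next step of this step's class has 3 points to allow for around the class's median: eight of ten or more of its steps keep within that; less far the more downhill that next step is. At the more reliable ωB97M-V/def2-TZVP the median reaction energy for the Diels-Alder reaction of an azine with an alkene would be about -13 kcal/mol in place of -7.0 kcal/mol.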